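The diene `C=C/C=C/Br` bears a bromine on one terminus, and the aldehyde `O=CCc1ccc(F)cc1` bears a benzyl group, fluorinated on its ring, on the carbonyl carbon. Labelled, the exo meta reaction is drawn as `Br/[CH:9]=[CH:5]/[CH:2]=[CH2:4].Fc1ccc(C[CH:6]=[O:1])cc1>>Fc1ccc(C[C@H:6]2[CH2:4][CH:2]=[CH:5][C@H:9](Br)[O:1]2)cc1`. In these labels C9 carries the bromine and is joined to C5, C5 to C2, and C2 to the unsubstituted methylene end C4. C6 is the carbonyl carbon and O1 its oxygen, and the benzyl group stands on C6. Both substituents thus stand on reacting atoms, while C4 and O1 carry neither of them.

The carbonyl group can add to the diene in two ways. In the meta pairing, C4-C6 and C9-O1 form, which puts the bromine on the ring carbon next to the oxygen, as in `Fc1ccc(C[C@H:6]2[CH2:4][CH:2]=[CH:5][C@H:9](Br)[O:1]2)cc1`. In the ortho pairing, C9-C6 and C4-O1 form, and the carbon bearing the bromine ends up bonded to the carbon bearing the benzyl group, as in `Fc1ccc(C[C@H:6]2[O:1][CH2:4][CH:2]=[CH:5][C@H:9]2Br)cc1`. In all cases C6-O1 drops to a single bond, C4-C2 and C5-C9 drop to single bonds, and C2-C5 gains double-bond character. Either way the reacting atoms form a ring of six atoms at the transition state. Each pairing comes in two versions, named endo and exo, which gives four paths from the same two molecules.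

From the structures alone, one would expect the bromine to decide the pairing. The forecaster reasoned that the bromine on C9 would enlarge the orbital coefficient at the far terminus C4. It reasoned that the carbonyl carbon C6 would carry the larger empty-orbital coefficient, so that C4 should join C6 and O1 should join C9. The forecaster expected that both ortho paths would lie well above both meta paths. The forecaster reasoned that the aryl ring could lie over the diene in the endo meta geometry, which should place that path just below the exo meta path. The forecaster argued that the endo arrangement would pile the benzyl group and the bromine together on adjacent forming centres. It reasoned that the exo ortho path would lie below the endo ortho path.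

Unless something else is named, an energy here is an electronic energy at ωB97M-V/def2-TZVP on geometries from B3LYP-D3(BJ)/def2-SVP in the gas phase and a barrier is counted from the separated molecules. The blind forecast that the barriers would rise in the order the endo meta path, the exo meta path, the exo ortho path and the endo ortho path stays open: the calculation does not settle it: in rising order of the barrier in electronic energy above the separated molecules at ωB97M-V/def2-TZVP//B3LYP-D3(BJ)/def2-SVP in the gas phase: the endo meta path, 22.8 kcal/mol, and the endo ortho path, 23.2 kcal/mol, and the exo meta path, 23.4 kcal/mol, and the exo ortho path, 23.7 kcal/mol, about the same.

Across the four paths, the series shows a range of 0.9 kcal/mol between the lowest and the highest value of the barrier in electronic energy above the separated molecules at ωB97M-V/def2-TZVP//B3LYP-D3(BJ)/def2-SVP in the gas phase in the series. At this level, the ortho barriers lie closer to the meta barriers than the forecaster expected. Between the two endo paths, the barrier in electronic energy above the separated molecules at ωB97M-V/def2-TZVP//B3LYP-D3(BJ)/def2-SVP in the gas phase of the endo meta path and that of the endo ortho path lie 0.4 kcal/mol apart, which counts as about the same. The endo meta path and the endo ortho path lie too close to name a winner. Within the meta pairing, the barrier in electronic energy above the separated molecules at ωB97M-V/def2-TZVP//B3LYP-D3(BJ)/def2-SVP in the gas phase of the exo meta path and that of the endo meta path lie 0.6 kcal/mol apart, which counts as about the same. Across both pairing and shape, the barrier in electronic energy above the separated molecules at ωB97M-V/def2-TZVP//B3LYP-D3(BJ)/def2-SVP in the gas phase of the endo meta path and that of the exo ortho path lie 0.9 kcal/mol apart, which counts as about the same.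

The transition states themselves can still be told apart. For this comparison, bond orders are Wiberg bond orders in the IAO basis, at B3LYP-D3(BJ)/def2-SVP. Take the meta pairing, where the new carbon-carbon bond is C4-C6 and the new carbon-oxygen bond is C9-O1. C4-C6 has covered 53% of the way to its product bond order at the transition state of the endo meta path, and C9-O1 has covered 25% of the way to its product bond order. At the transition state of the endo meta path, C9-O1 is less advanced than C4-C6. On average the two forming bonds stand at 39% of their change in bond order at the transition state of the endo meta path, and the transition state of the endo meta path is early. The exo partner has the same two new bonds. C4-C6 has covered 50% of the way to its product bond order at the transition state of the exo meta path, and C9-O1 has covered 30% of the way to its product bond order. At the transition state of the exo meta path, C9-O1 is less advanced than C4-C6. On average the two forming bonds stand at 40% of their change in bond order at the transition state of the exo meta path, and the transition state of the exo meta path is central.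

In the ortho pairing the new carbon-carbon bond is C9-C6 and the new carbon-oxygen bond is C4-O1. C9-C6 has covered 46% of the way to its product bond order at the transition state of the endo ortho path, and C4-O1 has covered 39% of the way to its product bond order. On average the two forming bonds stand at 42% of their change in bond order, and the transition state of the endo ortho path is central. C9-C6 has covered 45% of the way to its product bond order at the transition state of the exo ortho path, and C4-O1 has covered 39% of the way to its product bond order. On average the two forming bonds stand at 42% of their change in bond order, and the transition state of the exo ortho path is central. Across the series, in rising order of the synchronicity at the transition state: the endo meta path, 0.64; the exo meta path, 0.76; the endo ortho path, 0.91, and the exo ortho path, 0.93, about the same.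

The products remain to be compared. The calculation assigns a reaction energy of -34.4 kcal/mol in electronic energy between the separate, relaxed molecules of the two sides at ωB97M-V/def2-TZVP//B3LYP-D3(BJ)/def2-SVP in the gas phase on the exo meta path. Its endo partner comes to a reaction energy of -31.7 kcal/mol in electronic energy between the separate, relaxed molecules of the two sides at ωB97M-V/def2-TZVP//B3LYP-D3(BJ)/def2-SVP in the gas phase on the endo meta path. The ortho pairing has a reaction energy of -30.3 kcal/mol in electronic energy between the separate, relaxed molecules of the two sides at ωB97M-V/def2-TZVP//B3LYP-D3(BJ)/def2-SVP in the gas phase on the endo ortho path. Its exo version shows a reaction energy of -31.2 kcal/mol in electronic energy between the separate, relaxed molecules of the two sides at ωB97M-V/def2-TZVP//B3LYP-D3(BJ)/def2-SVP in the gas phase on the exo ortho path.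

The functional used for the geometries supplies a second set of barriers. That set holds a barrier on the endo meta path of 16.1 kcal/mol in electronic energy above the separated molecules at B3LYP-D3(BJ)/def2-SVP in the gas phase. Beside it stands a barrier on the endo ortho path of 16.1 kcal/mol in electronic energy above the separated molecules at B3LYP-D3(BJ)/def2-SVP in the gas phase. The set also contains a barrier on the exo ortho path of 17.1 kcal/mol in electronic energy above the separated molecules at B3LYP-D3(BJ)/def2-SVP in the gas phase. Its fourth entry is a barrier on the exo meta path of 17.5 kcal/mol in electronic energy above the separated molecules at B3LYP-D3(BJ)/def2-SVP in the gas phase.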